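Let us read the drawing on the board: `[CH2:1]=[NH+:5][CH2-:6].FC(F)(F)C[C:8]#[CH:7]>>FC(F)(F)C[C:8]1=[CH:7][CH2:1][NH:5][CH2:6]1`. Here `[CH2:1]=[NH+:5][CH2-:6]` brings the chain C1, N5, C6, and `[CH:7]#[C:8]CC(F)(F)F` brings the triple bond C7-C8. The other member has `[CH:7]#[C:8]Cc1cccc(F)c1` as its partner. Two bonds form, C1-C7 and C6-C8, while C1-N5 drops to a single bond and C7-C8 drops to a double bond. C7 carries a hydrogen. C8 carries a methylene, and that methylene carries the group we vary: the trifluoromethyl group in one member, the 3-fluorophenyl group in the other. The change sits one saturated carbon away from C8, on no atom that gains a bond.

What would we look for from these structures alone? The forecaster reasoned that the three-atom partner would be an electron-rich dipole. It argued that the barrier should fall as the alkyne becomes a better acceptor. It expected the trifluoromethyl group to withdraw electron density by induction and lower the empty orbital of the alkyne. The forecaster judged the 3-fluorophenyl group a much weaker inductive acceptor. The forecaster thought the saturated carbon would weaken the effect and the reference complex would offset part of it. The forecaster expected the trifluoromethyl member to have the lower barrier, and it guessed a definite gap between the two.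

The setting, unless another is named: electronic energy, ωB97M-V/def2-TZVP//B3LYP-D3(BJ)/def2-SVP, the gas phase, with a barrier measured from the complex of the two partners. The blind forecast that the trifluoromethyl member would have the lower barrier holds: the barrier in electronic energy above the complex of the two partners at ωB97M-V/def2-TZVP//B3LYP-D3(BJ)/def2-SVP in the gas phase for the trifluoromethyl member, 3.3 kcal/mol, is lower than that for the 3-fluorophenyl member, 6.8 kcal/mol. In the calculation, the barrier in electronic energy above the complex of the two partners at ωB97M-V/def2-TZVP//B3LYP-D3(BJ)/def2-SVP in the gas phase of the 3-fluorophenyl member lies 3.5 kcal/mol above that of the trifluoromethyl member. On the size of that gap, the blind forecast of 1.8 kcal/mol for the gap by which the trifluoromethyl member would lie below the other, both barriers taken in electronic energy above the complex of the two partners at ωB97M-V/def2-TZVP//B3LYP-D3(BJ)/def2-SVP in the gas phase, came out 1.7 kcal/mol too small, which counts as a hit.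

Now we turn to the transition states, each with its ring of five atoms. By bond order is meant the Wiberg bond order in the IAO basis, at B3LYP-D3(BJ)/def2-SVP. We start at C8, the atom next to the methylene, with C6-C8. C6-C8 at the transition state of the 3-fluorophenyl member, 2.50 Å, is shorter than that bond at the transition state of the trifluoromethyl member, 2.54 Å. Then we pair that bond with C1-C7 inside each member. C1-C7 at the transition state of the trifluoromethyl member, 2.52 Å, and C6-C8, 2.54 Å, are about the same, and C1-C7 at the transition state of the 3-fluorophenyl member, 2.51 Å, and C6-C8, 2.50 Å, are about the same. How do the two bonds stand in progress? At the transition state of the trifluoromethyl member, C1-C7 and C6-C8 are about equally far along, and C1-C7 and C6-C8 are about equally far along at the transition state of the 3-fluorophenyl member. Setting the pair side by side, the two members are about the same in the C1-C7 distance, the mean share of their change in bond order that the two forming bonds have made and the synchronicity, all at the transition state. As for the position along the path, the transition state is early in both members.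

The step ends at `FC(F)(F)CC1=CCNC1` and, for the other member, at `Fc1cccc(CC2=CCNC2)c1`. The reaction energy in electronic energy between the minima at the two ends of the path at ωB97M-V/def2-TZVP//B3LYP-D3(BJ)/def2-SVP in the gas phase for the 3-fluorophenyl member, -81.6 kcal/mol, is higher than that for the trifluoromethyl member, -85.1 kcal/mol.

One more look at the barriers closes our board. The trifluoromethyl member shows a 2.5 kcal/mol barrier in electronic energy above the complex of the two partners at B3LYP-D3(BJ)/def2-SVP in the gas phase for the trifluoromethyl member. The 3-fluorophenyl member shows a 6.4 kcal/mol barrier in electronic energy above the complex of the two partners at B3LYP-D3(BJ)/def2-SVP in the gas phase for the 3-fluorophenyl member.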